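`CCC[C:9]#[N+:5][CH-:10][C:4]1=[C:6]([CH3:2])CCC1`

B: Swap the propyl group on C9 for a difluoromethyl group: what does that do to the barrier of this hydrogen shift?

A: Start from the propyl member as drawn, `CCC[C:9]#[N+:5][CH-:10][C:4]1=[C:6]([CH3:2])CCC1>>CCC/[CH:9]=[N:5]/[CH:10]=[C:4]1/CCC[C:6]1=[CH2:2]`. Reading along the chain, C2 is a methyl carbon on the ring atom C6, C6 is double-bonded to C4, C4 carries C10, C10 is joined to N5, and N5 is triple-bonded to C9. H2 travels from C2 to C9: H2-C2 breaks and H2-C9 forms.

B: And the other member?

A: Its reactant is `[CH3:2][C:6]1=[C:4]([CH-:10][N+:5]#[C:9]C(F)F)CCC1`, the same ring and chain with the difluoromethyl group in place of propyl, and its product is `[CH2:2]=[C:6]1CCC/[C:4]1=[CH:10]/[N:5]=[CH:9]/C(F)F`. The varied group sits directly on C9, the very carbon at which H2-C9 forms. C2, where H2-C2 breaks, lies at the other end of the chain.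

B: Then the questions are plain. How high is each barrier? Has H2-C9 come as far in one member as in the other? Has H2-C2? What charge sits on C9 at the saddle point? Where does each step end?

A: Barrier first. The setting, unless another is named: electronic energy, ωB97M-V/def2-TZVP//B3LYP-D3(BJ)/def2-SVP, the gas phase, with a barrier measured from the reactant at its lowest located minimum. For this shift, from the propyl member to the difluoromethyl member the barrier in electronic energy above the reactant at its lowest located minimum at ωB97M-V/def2-TZVP//B3LYP-D3(BJ)/def2-SVP in the gas phase goes up by 1.9 kcal/mol, from 17.0 kcal/mol to 18.9 kcal/mol.

B: Now each transition state. Begin at C9, where the group stands: how does H2-C9 compare with H2-C2 within each member?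

A: By bond order is meant the Wiberg bond order in the IAO basis, by charge the IAO charge, at B3LYP-D3(BJ)/def2-SVP. Looking at the optimised structures, H2-C2 and H2-C9 are about equally far along at the transition state of the propyl member, and H2-C2 and H2-C9 are about equally far along at the transition state of the difluoromethyl member. As for the place of the saddle point on the path, the transition state is central in both members.

B: And across the pair?

A: Set side by side, the two members are about the same in the share of its change in bond order that H2-C9 has made, the share of its change in bond order that H2-C2 has made, the charge on H2 and the charge on C2, all at the transition state.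

B: That leaves C9 itself, the carbon bearing the group. What charge does it carry there?

A: At that atom, the charge on C9 at the transition state of the difluoromethyl member, -0.04 e, is more negative than that at the transition state of the propyl member, 0.01 e.

B: Where does each step end?

A: In both products C2-C6 rises to a double bond, C4-C10 rises to a double bond, N5-C9 drops to a double bond, and C6-C4 drops to a single bond. For the two ends of the path, the reaction energy in electronic energy between the reactant and the product, each at its lowest located minimum at ωB97M-V/def2-TZVP//B3LYP-D3(BJ)/def2-SVP in the gas phase for the propyl member, -23.8 kcal/mol, and that for the difluoromethyl member, -23.7 kcal/mol, are about the same.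

B: And the barriers at the level used for the geometries?

A: The barrier in electronic energy above the reactant at its lowest located minimum at B3LYP-D3(BJ)/def2-SVP in the gas phase for the propyl member, 14.1 kcal/mol, and that for the difluoromethyl member, 15.0 kcal/mol, are about the same.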